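Reading `CCCCC[S@@H+:2][SiH2-:8]>>CCCCC[S:2][SiH3:8]` for what sits at the reacting atoms: a straight pentyl chain is attached to S2, and Si8 carries two unnamed hydrogens.

As drawn, from left to right, this step is a shift of a hydrogen from sulfur to silicon in the Lewis adduct of a silylene with a single thiol molecule, the second half of the insertion into the S-H bond, computed in the gas phase.

The reactant is one molecule with two formal charges of opposite sign, the plus on S2 and the minus on Si8, and those two atoms are bonded to each other. S2 also holds H2, and it is drawn with a stereo mark, its three substituents all different. Si8, with three bonds and a minus charge, has a lone pair by electron count. The product is one neutral molecule with no formal charge on any atom. On the product side, Si8-H2 is the new bond and S2-H2 is gone. Si8 ends up with four bonds, three of them to hydrogen, and S2 with two bonds and no stereo mark.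

The two reaction energies told here are taken between the reactant and the product, each at its lowest located minimum, as the product side's energy less the reactant side's; throughout this class one molecule becomes another; energies, geometries and harmonic frequencies alike come from B3LYP-D3(BJ)/def2-SVP, gas phase.

In electronic energy the reaction energy is -42.5 kcal/mol, with zero-point energy -41.9 kcal/mol: this step's correction comes to +0.6 kcal/mol.

Every vibration keeps some energy even at absolute zero, its zero-point energy, and the correction is the change of that energy; no molecule is gained or lost here, so the correction reflects stiffer or softer vibrations, not more or fewer of them.

Leaving the class aside and counting all 17,607 computed steps in which one molecule becomes another, none larger than 26 non-hydrogen atoms, the median of the corrections is 0.0 kcal/mol and four in five fall between -0.9 kcal/mol and +1.9 kcal/mol; for any such step of a class not counted here the rule by the count of molecules lets the electronic reaction energy stand as the estimate; margin 1.9 kcal/mol.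

Taken by itself, this class has 141 counted steps with a median correction of +0.8 kcal/mol, and +0.7 kcal/mol to +1.0 kcal/mol holds four in five; this step lies under that range.

The class's rule gives a further step's reaction energy with zero-point energy as its electronic reaction energy plus 0.8 kcal/mol, and its margin is 0.2 kcal/mol (how far that range reaches from its median: at least four in five of the counted steps stay within that margin); a margin here is on the correction alone, not on the reaction energy's own accuracy.

On this step the rule by the count of molecules adds nothing: -42.5 kcal/mol against -41.9 kcal/mol computed, 0.6 kcal/mol apart, inside the count's margin of 1.9 kcal/mol.

The class's rule, worked likewise: -42.5 kcal/mol plus 0.8 kcal/mol gives -41.7 kcal/mol, and that lies 0.2 kcal/mol from the computed -41.9 kcal/mol, inside the class's margin of 0.2 kcal/mol; here the class's rule comes nearer; a step beyond the end of the class's range that lies nearer the median can still lie inside the class's margin, which is that range's longer side.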